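Which bonds change in the step `CC(=O)[C:3]#[N+:4][O-:6].CO[C:9](C)=[CH2:5]>>CO[C@@:9]1(C)[C:3](C(C)=O)=[N:4][O:6][CH2:5]1`, what barrier does it have, and what allowance does a next step of its class call for? As drawn, from left to right, this step is a 1,3-dipolar cycloaddition of a nitrile oxide to an alkene.

Two bonds have to be made, C3-C9 and O6-C5. What has to be broken is one bond's worth of order in each of two multiple bonds: C3-N4 drops from a triple to a double bond, and C9-C5 drops to a single bond.

One molecule, `CC(=O)[C:3]#[N+:4][O-:6]`, is built on the chain C3, N4, O6. C3 is triply bonded to N4 and carries an acetyl group as its one substituent. N4 bears a formal positive charge and O6 a formal negative charge, and O6 stands at the open end of the chain. The other molecule, `[CH2:5]=[C:9](C)OC`, has its double bond between C9 and C5. C5 is a methylene end with two hydrogens. C9 has no hydrogen and carries a methoxy group, bonded through its oxygen, and a methyl group. The ends of the chain meet the ends of the double bond in one way: C3 goes to the substituted carbon C9, and O6 goes to the methylene end C5.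

The product `CO[C@:9]1(C)[CH2:5][O:6][N:4]=[C:3]1C(C)=O` has a new ring of five atoms, running C9, C3, N4, O6, C5. In it N4 and O6 carry no formal charge. C3 bears the acetyl group, intact, and is double-bonded to N4. C9 now bears four different groups and is a stereocentre, drawn with one configuration. C5 is a ring methylene bonded to O6.

The geometries come from B3LYP-D3(BJ)/def2-SVP; the barriers, electronic energies in the gas phase, count from the separated molecules. This step's barrier reads 12.7 kcal/mol at B3LYP-D3(BJ)/def2-SVP and 16.0 kcal/mol at B3LYP-D3(BJ)/def2-TZVP, a move by +3.3 kcal/mol. The class's own record, 1,453 steps computed alike: a median move of +2.9 kcal/mol, eight of ten from +2.1 kcal/mol to +4.0 kcal/mol: this step lies inside that span. In eight of ten or more of these steps the class's median, added to the barrier at B3LYP-D3(BJ)/def2-SVP, gave the barrier at B3LYP-D3(BJ)/def2-TZVP to within 1.1 kcal/mol: on a next step of the class computed alike allow for that much. For this step the sum is 15.6 kcal/mol and the barrier at B3LYP-D3(BJ)/def2-TZVP 16.0 kcal/mol: 0.4 kcal/mol apart, within the allowance.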